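What height does the barrier of `[CH:4]#[N+:3][NH-:5].CC(=O)c1ccc([C:9]#[C:1]C)cc1>>CC(=O)c1ccc(-[c:9]2[cH:4][n:3][nH:5][c:1]2C)cc1` and of its four relatives reach, and which other quantity changes with it when the group on C9 is varied?

Two bonds have to be made, C4-C9 and N5-C1, and the drawing shows no bond that is broken outright: every pair of atoms joined in the reactants stays joined in the product. The triple bonds C4-N3 and C9-C1 of the drawn reactants become ring bonds of the product, and N3-N5 becomes a ring bond as well. At the transition state the reacting atoms form a ring of five atoms.

All five members share these bonds, this ring and the partner `[CH:4]#[N+:3][NH-:5]`. C1 carries a methyl group in each of them. They differ in the group on C9, the alkyne carbon that takes up C4, and that group is bonded directly to a reacting atom. Four members carry a phenyl ring on C9, with a substituent para to the alkyne: the acetyl group in `C[C:1]#[C:9]c1ccc(C(C)=O)cc1`, the ester group in `C[C:1]#[C:9]c1ccc(C(=O)OC)cc1`, the methyl group in `C[C:1]#[C:9]c1ccc(C)cc1` and the cyano group in `C[C:1]#[C:9]c1ccc(C#N)cc1`. In these four the change sits at the para carbon and leaves the atom bonded to C9 a ring carbon of the phenyl group. The acetyl and ester groups both bond a carbonyl carbon to that ring. The fifth molecule, `C[C:1]#[C:9]C1CCCC1`, has a saturated ring on C9.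

How high is each barrier? In what follows, energies are given in electronic energy at ωB97M-V/def2-TZVP//B3LYP-D3(BJ)/def2-SVP in the gas phase and a barrier is counted from the complex of the two partners, unless something else is named. Start with the two members that bear a carbonyl group on the ring, where the barrier in electronic energy above the complex of the two partners at ωB97M-V/def2-TZVP//B3LYP-D3(BJ)/def2-SVP in the gas phase for the 4-acetylphenyl member, 15.1 kcal/mol, and that for the 4-(methoxycarbonyl)phenyl member, 15.1 kcal/mol, are about the same. Of the two remaining phenyl members, the barrier in electronic energy above the complex of the two partners at ωB97M-V/def2-TZVP//B3LYP-D3(BJ)/def2-SVP in the gas phase for the 4-methylphenyl member, 16.1 kcal/mol, is higher than that for the 4-cyanophenyl member, 14.5 kcal/mol. The saturated ring on C9 comes with a barrier for the cyclopentyl member of 15.0 kcal/mol in electronic energy above the complex of the two partners at ωB97M-V/def2-TZVP//B3LYP-D3(BJ)/def2-SVP in the gas phase. Across the five members the calculation has a range of 1.6 kcal/mol between the lowest and the highest value of the barrier in electronic energy above the complex of the two partners at ωB97M-V/def2-TZVP//B3LYP-D3(BJ)/def2-SVP in the gas phase in the series.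

Which other quantity changes from member to member along with these barriers? Take a length first: how far apart are N5 and C1 at the saddle point? In rising order of the length of N5-C1 at the transition state: the 4-cyanophenyl member, 2.37 Å, and the 4-(methoxycarbonyl)phenyl member, 2.39 Å, and the 4-acetylphenyl member, 2.39 Å, about the same; the 4-methylphenyl member, 2.44 Å; the cyclopentyl member, 2.52 Å. The distance between C4 and C9 stands beside it, with C4-C9 at 2.33 Å at the transition state of the 4-cyanophenyl member, C4-C9 at 2.30 Å at the transition state of the 4-methylphenyl member and C4-C9 at 2.27 Å at the transition state of the cyclopentyl member.

Now the reaction energy, for the same three members. The calculation reports a reaction energy of -105.3 kcal/mol in electronic energy between the minima at the two ends of the path at ωB97M-V/def2-TZVP//B3LYP-D3(BJ)/def2-SVP in the gas phase for the 4-cyanophenyl member. Next comes a reaction energy of -103.9 kcal/mol in electronic energy between the minima at the two ends of the path at ωB97M-V/def2-TZVP//B3LYP-D3(BJ)/def2-SVP in the gas phase for the 4-methylphenyl member. Then there is a reaction energy of -102.4 kcal/mol in electronic energy between the minima at the two ends of the path at ωB97M-V/def2-TZVP//B3LYP-D3(BJ)/def2-SVP in the gas phase for the cyclopentyl member.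

The last question concerns the new bonds themselves. By bond order is meant the Wiberg bond order in the IAO basis, at B3LYP-D3(BJ)/def2-SVP. How far have they come at the saddle point, and how evenly? The transition state is early in all five members. The two forming bonds have made 17% of their change in bond order on average at the transition state of the 4-cyanophenyl member, and the two forming bonds have made 16% of their change in bond order on average at the transition state of the cyclopentyl member. For evenness, the optimised structures carry a synchronicity of 0.97 at the transition state of the 4-cyanophenyl member, a synchronicity of 0.91 at the transition state of the 4-methylphenyl member and a synchronicity of 0.86 at the transition state of the cyclopentyl member. Among the carbonyl-bearing members the structure has a synchronicity of 0.95 at the transition state of the 4-acetylphenyl member, and at the transition state of the 4-acetylphenyl member, C4-C9 and N5-C1 are about equally far along.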